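What could the forecaster see? Drawn structures and the bonds that change. Every computed number lay out of its sight. The drawing runs `[cH:2]1[cH:4][n:9][n:5][cH:1][n:3]1.C=CC[CH:6]=[CH2:7]>>C=CC[C@@H:6]1[C@H:1]2[N:5]=[N:9][C@H:4]([CH:2]=[N:3]2)[CH2:7]1`. The step drawn here, read from left to right, is a Diels-Alder reaction of an azine with an alkene. Partner A is `[cH:2]1[cH:4][n:9][n:5][cH:1][n:3]1`, which bears C1, C2, N3, C4, N5 and N9, and partner B is `C=CC[CH:6]=[CH2:7]`, which bears C6 and C7.

Read off the drawing, two bonds form, C4-C7 and C1-C6. In the ring of partner A, C1 stands between N3 and N5, while C4 stands between C2 and N9. On partner B, C6 carries the allyl group and C7 is the terminal methylene end.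

What could be reasoned from that alone? The forecaster reasoned that C1 would be the stronger acceptor because of its two nitrogen neighbours. It judged C4 with one nitrogen neighbour to be the weaker. It thought C7 the better donor and the easier end to reach, while C6 would be encumbered by its allyl group. The forecaster concluded that the pairing of C1 with C6 and of C4 with C7 would set these preferences partly against each other. C4-C7 should then come out slightly shorter than C1-C6. The forecaster argued that the alkene would be a poor dienophile, since the allyl group would offer no conjugation. It expected the barrier above the complex to reflect that. The forecaster inferred that the transition state would lie near the middle of the path.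

Each of these claims needs its own test, and geometry comes up for testing ahead of energy. How long is the bond at C4? The optimised structure has C4-C7 at 2.12 Å at the transition state. The forecast of 2.18 Å for C4-C7 proved 0.06 Å too long, which counts as a hit. And the bond at C1? The calculation has C1-C6 at 2.17 Å. The forecast of 2.28 Å for C1-C6 proved 0.11 Å too long, which counts as a hit. Set side by side, C1-C6 at the transition state, 2.17 Å, is longer than C4-C7, 2.12 Å. A length means little without a yardstick, and the adduct supplies one with C4-C7 at 1.56 Å at the product end of the path and C1-C6 at 1.56 Å.

Lengths still leave open how much bonding exists at the saddle point. The bond orders are of Wiberg's kind, in the IAO basis and the charges are IAO charges, at B3LYP-D3(BJ)/def2-SVP. The forming bonds carry a C4-C7 bond order of 0.41 at the transition state and a C1-C6 bond order of 0.37. Inside partner A there stands an N9-N5 bond order of 1.63 beside a C4-N9 bond order of 1.23. The alkene bond of partner B carries a C7-C6 bond order of 1.48. How far has each new bond come? C4-C7 has covered 43% of the way to its product bond order, and C1-C6 has covered 39% of the way to its product bond order. On average the two forming bonds stand at 41% of their change in bond order. On the look of the saddle point, the blind forecast that the transition state would be central holds: this is a central transition state. C4-C7 and C1-C6 are about equally far along at the transition state. Along the path the bonds change in one stage.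

Does charge pass between the partners on the way there? In the calculation, partner A has taken up 0.11 e of charge at the transition state, and partner B has given up 0.11 e of charge at the transition state.

That leaves the energies, and they need a convention. The level is ωB97M-V/def2-TZVP//B3LYP-D3(BJ)/def2-SVP in the gas phase, the energies are given in free energy (harmonic, 1 M) and a barrier is counted from the complex of the two partners, unless something else is named. What must be paid to bend the partners, and what comes back from their contact? The 22.7 kcal/mol of electronic energy to distort partner A, the 11.7 kcal/mol of electronic energy to distort partner B and the electronic interaction energy of -18.7 kcal/mol between them add up to the barrier of 15.7 kcal/mol in electronic energy above the separated molecules at B3LYP-D3(BJ)/def2-SVP in the gas phase. Where does the step end? The path closes with a reaction energy that comes to -8.9 kcal/mol between the minima at the two ends of the path, in free energy (harmonic, 1 M) at ωB97M-V/def2-TZVP//B3LYP-D3(BJ)/def2-SVP in the gas phase. How high, then, is the climb from the complex? The calculation settles on a 27.8 kcal/mol barrier above the complex of the two partners, in free energy (harmonic, 1 M) at ωB97M-V/def2-TZVP//B3LYP-D3(BJ)/def2-SVP in the gas phase. The blind forecast of 28.0 kcal/mol for the barrier in free energy (harmonic, 1 M) above the complex of the two partners at ωB97M-V/def2-TZVP//B3LYP-D3(BJ)/def2-SVP in the gas phase proved 0.2 kcal/mol too high, which counts as a hit.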